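Start with what sits on the reacting atoms in `Fc1c(F)c(F)c([N:6]=[N+:2]=[N-:4])c(F)c1F.CO/[CH:5]=[CH:3]/C#N>>CO[C@@H:5]1[N:4]=[N:2][N:6](c2c(F)c(F)c(F)c(F)c2F)[C@H:3]1C#N`. N6 carries a phenyl ring with five fluorines, N2 is the middle nitrogen of the azide, and N4 is its bare end. On the alkene, C5 carries the methoxy group and C3 carries the cyano group. The step drawn here, read from left to right, is a 1,3-dipolar cycloaddition of an azide to an alkene. Partner A is `[N-:4]=[N+:2]=[N:6]c1c(F)c(F)c(F)c(F)c1F`, which bears N2, N4 and N6, and partner B is `CO/[CH:5]=[CH:3]/C#N`, which bears C3 and C5.

Every atom of both partners ends up in the product, a five-membered ring made of C3, C5, N4, N2 and N6. The methoxy group stays on C5, the cyano group stays on C3, and the fluorinated ring stays on N6. Two bonds form, N6-C3 and N4-C5. C3-C5 drops to a single bond, and N6-N2 drops to a single bond as well.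

Before setting this up, I want a few answers. Which partner gives electrons to which? How long are the new bonds at the saddle point, and how far has each one come? How high is the climb, and where does the step end?

Take the electrons to begin with. A filled orbital on one partner has to meet an empty one on the other, and there are two ways to pair them. For these two molecules, the gap from the HOMO of partner A to the LUMO of partner B at B3LYP-D3(BJ)/def2-SVP, 5.9 eV, is larger than the gap from the HOMO of partner B to the LUMO of partner A at B3LYP-D3(BJ)/def2-SVP, 5.1 eV. The charges are IAO charges and the bond orders are of Wiberg's kind, in the IAO basis, at B3LYP-D3(BJ)/def2-SVP. The charge on each partner at the saddle point gives the direction of flow: partner A has taken up 0.07 e of charge at the transition state, and partner B has given up 0.07 e of charge at the transition state.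

Now the geometry. The reacting atoms form a ring of five atoms at the saddle point, and the optimised structure has N6-C3 at 2.10 Å and N4-C5 at 2.02 Å at the transition state. For comparison, the finished ring has N6-C3 at 1.47 Å at the product end of the path and N4-C5 at 1.49 Å.

Lengths are one measure of the new bonds, and bond orders are another. The bond order of N6-C3 at the transition state, 0.34, is smaller than that of N4-C5, 0.43. Measured against the whole path, N6-C3 has made 36% of its change in bond order at the transition state, and N4-C5 has made 45% of its change in bond order. The pair comes with a synchronicity of 0.89 at the transition state. The bonds already present in the two partners stand at N6-N2 with a bond order of 1.34 at the transition state, C3-C5 with a bond order of 1.32 and N4-N2 with a bond order of 2.05. The saddle point is central. Along the path the bonds change in one stage.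

That leaves the cost of the step, which is what decides how I plan around it. Here the level is ωB97X-D/def2-TZVP//B3LYP-D3(BJ)/def2-SVP in the gas phase, energies are told in electronic energy and a barrier is measured from the complex of the two partners, save where something else is named. To reach the saddle point, the calculation gives a barrier of 30.0 kcal/mol at ωB97X-D/def2-TZVP//B3LYP-D3(BJ)/def2-SVP in the gas phase, in electronic energy, above the complex of the two partners. The step ends in the ring with a reaction energy of -12.1 kcal/mol at ωB97X-D/def2-TZVP//B3LYP-D3(BJ)/def2-SVP in the gas phase, in electronic energy, between the minima at the two ends of the path.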